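The forecaster could see two drawn molecules, one drawn product and the list of bonds that change. It could see no energy, no distance and no bond order from any calculation. To name the molecules: partner A is `CC[OH:8]`, which bears H8 and O8, and partner B is `[N:1]#[N:6]`, which bears N1 and N6. The whole change reads `CC[OH:8].[N:1]#[N:6]>>CC[O:8]/[N:1]=[N:6]\[H]`.

What must happen can be read off the drawing. O8-H8 breaks. N6-H8 forms, and O8-N1 forms as well. The four reacting atoms H8, O8, N1 and N6 close a ring of four atoms at the transition state, and the product is `[H]/N=N\OCC`.

How hard should this be? The forecaster reasoned that the nitrogen molecule is closed, nonpolar and very strongly bound. It thought that the empty orbital of this molecule would take up electrons poorly. The forecaster judged the alcohol to be a weak acid and a middling nucleophile. It reasoned that the ethyl group would help the oxygen too little to count. The small ring was expected to force both the hydrogen transfer and the attack of the oxygen into awkward angles. The forecaster also argued that the product should lie well above the starting molecules, because the new bonds could not repay what the nitrogen-nitrogen bond gives up. From all this it expected a very large barrier.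

Where should the saddle point lie? The forecaster reasoned that so costly a step would have a late transition state, close in look to the product. The new bond from nitrogen to hydrogen should then already be fairly short, and the old bond from oxygen to hydrogen should be clearly stretched. The forecaster pictured the hydrogen slightly closer to the nitrogen than to the oxygen.

Now the calculation, beginning with the hydrogen on its way. The optimised saddle point has an N6-H8 distance of 1.14 Å at the transition state, to be set beside an N6-H8 distance of 1.04 Å at the product end of the path. On this length, the blind forecast of 1.28 Å for N6-H8 at the transition state came out 0.14 Å too long, which counts as a hit.

What of the bond that the hydrogen leaves? It starts with an O8-H8 distance of 0.97 Å at the reactant end of the path, and the saddle point shows an O8-H8 distance of 1.57 Å at the transition state. The forecast of 1.30 Å for O8-H8 came out 0.27 Å too short.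

The third bond is the one from oxygen to nitrogen. Here the computed geometry has an O8-N1 distance of 1.90 Å, against an O8-N1 distance of 1.40 Å at the product end of the path.

How far have the bonds come in electronic terms? A word on the measure is needed: by bond order is meant the Wiberg bond order in the IAO basis, by charge the IAO charge, at B3LYP-D3(BJ)/def2-SVP. By that measure N6-H8 stands at 72% of its change in bond order at the transition state, and O8-H8 stands at 73% of its change in bond order. For the remaining bond, O8-N1 stands at 53% of its change in bond order. Over the set, on average the three forming and breaking bonds stand at 66% of their change in bond order. As to the place of the saddle point on the path, the blind forecast that the transition state would be late holds: the saddle point is late.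

What does it cost to bring each molecule into its shape at the saddle point? A convention comes in here: unless something else is named, an energy here is an electronic energy at M06-2X/def2-TZVP on geometries from B3LYP-D3(BJ)/def2-SVP in the gas phase, and a barrier is counted from the complex of the two partners. Split between the two molecules, the electronic distortion energy of partner B at B3LYP-D3(BJ)/def2-SVP in the gas phase, 4.7 kcal/mol, is smaller than that of partner A, 97.6 kcal/mol. Against this stands an electronic interaction energy of -19.5 kcal/mol between the two distorted partners at the transition state at B3LYP-D3(BJ)/def2-SVP in the gas phase.

How do the two ends of the path compare? The calculation finds a reaction energy in electronic energy between the minima at the two ends of the path at M06-2X/def2-TZVP//B3LYP-D3(BJ)/def2-SVP in the gas phase that comes to 68.7 kcal/mol.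

How high is the climb itself? The computed path has a barrier of 99.0 kcal/mol in electronic energy above the complex of the two partners at M06-2X/def2-TZVP//B3LYP-D3(BJ)/def2-SVP in the gas phase. Set beside that number, the blind forecast of 76.0 kcal/mol for the barrier in electronic energy above the complex of the two partners at M06-2X/def2-TZVP//B3LYP-D3(BJ)/def2-SVP in the gas phase came out 23.0 kcal/mol too low.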